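The groups on the reacting carbons can be read straight off the drawing: `CS[CH:8]=[C:2]=O.C1CO[CH:1]=[CH:9]C1>>CS[C@@H:8]1[C:2](=O)[C@H:9]2CCCO[C@@H:1]12`. As drawn, from left to right, this step is a [2+2] cycloaddition of a ketene with an alkene to a cyclobutanone.

In the ketene `CS[CH:8]=[C:2]=O`, C2 is the central carbon: it carries the oxygen as a carbonyl, has a double bond to C8, and bears no hydrogen. C8 is the end carbon, and it bears one hydrogen and a methylthio group, attached through sulfur. The alkene partner `C1CO[CH:1]=[CH:9]C1` is a six-membered ring that holds one oxygen and one carbon-carbon double bond, C9-C1. C1 bears one hydrogen and is bonded directly to the ring oxygen. C9 bears one hydrogen and is bonded to a methylene group. Three methylene groups in a row link C9 round to the oxygen.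

Two bonds form, and each joins a carbon of the ketene to a carbon of the ring. C8-C1 forms between the carbon with sulfur on it and the carbon with oxygen on it. C2-C9 forms between the carbonyl carbon and the carbon with the methylene group on it. C8-C2 drops to a single bond, and C9-C1 drops to a single bond.

What is new in `CS[C@@H:8]1[C:2](=O)[C@H:9]2CCCO[C@@H:1]12` is a four-membered ring of C8, C2, C9 and C1, fused to the six-membered ring along C9-C1. C2 is now a ring ketone carbon. C8 keeps its sulfur group and hydrogen, C1 its oxygen and hydrogen, and C9 its methylene group and hydrogen, and each of these three carbons now has four single bonds.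

Geometries from B3LYP-D3(BJ)/def2-SVP; on them electronic energies in the gas phase, barriers from the separated molecules. From B3LYP/def2-SVP to B3LYP-D3(BJ)/def2-SVP this step's barrier goes from 18.6 kcal/mol to 11.6 kcal/mol: by -7.0 kcal/mol. The 86 steps of its class computed alike show -6.1 kcal/mol in the median for that change, eight of ten between -7.0 kcal/mol and -5.3 kcal/mol: this step lies at the lower edge of that span. In eight of ten or more of these steps the class's median, added to the barrier at B3LYP/def2-SVP, gave the barrier at B3LYP-D3(BJ)/def2-SVP to within 0.9 kcal/mol: on a next step of the class computed alike allow for that much. For this step too the sum came within the allowance: 12.5 kcal/mol, 0.9 kcal/mol from its barrier at B3LYP-D3(BJ)/def2-SVP.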